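Start at the reactant end, with both partners intact and nothing yet exchanged between them. One is `CC(C)C#[N+][O-]`, an isopropyl group on a linear carbon-nitrogen-oxygen unit; with its labels it is `CC(C)[C:7]#[N+:5][O-:6]`. C7 is the carbon of that unit, N5 carries the formal positive charge and O6 the formal negative charge. The other partner is `C=C(C)F`, labelled `C[C:4](F)=[CH2:3]`. Its double bond runs between the methylene end C3 and the carbon C4, and C4 holds both a methyl group and a fluorine.

The product is `CC(C)[C:7]1=[N:5][O:6][C@@:4](C)(F)[CH2:3]1`, a ring of five atoms: C7, N5, O6, C4 and C3. Reading the two sides against each other tells which bonds are involved. C7-C3 forms, and O6-C4 forms. The oxygen therefore ends up on the carbon that bears the fluorine and the methyl group, and that carbon becomes a stereocentre. The triple bond C7-N5 drops to a double bond. The alkene bond C3-C4 drops to a single bond. The formal charges on N5 and O6 are gone in the drawn product.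

That leaves the questions a drawing cannot settle. How high is the climb? Where on the way does the top lie? Do the carbon-carbon bond and the carbon-oxygen bond close in step, or does one trail the other?

Two conventions are needed to follow the path. For the bonds, bond orders are Wiberg bond orders in the IAO basis. For the heights, energies are given in electronic energy at B3LYP-D3(BJ)/def2-SVP in the gas phase, unless something else is named, and a barrier is counted from the complex of the two partners.

The place to look is the pair of gaps across which the ring has to close, from C7 to C3 and from O6 to C4. How wide are they close to the top of the hill, and how much bonding already spans them? In the calculation, 24% into the stretch of the path in which the bonds change, the electronic energy at B3LYP-D3(BJ)/def2-SVP in the gas phase stands at 17.1 kcal/mol above the complex of the two partners; C7-C3 is 2.26 Å long (bond order 0.24), O6-C4 is 2.42 Å long (0.15).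

Where is the summit itself? According to the computed path, the transition state comes at 28% of the stretch of the path in which the bonds change. The height there is a barrier in electronic energy above the complex of the two partners at B3LYP-D3(BJ)/def2-SVP in the gas phase that comes to 17.3 kcal/mol. On the same geometries, the second method yields a barrier in electronic energy above the complex of the two partners at ωB97M-V/def2-TZVP//B3LYP-D3(BJ)/def2-SVP in the gas phase that comes to 19.5 kcal/mol.

Past the summit the same two gaps are still the thing to watch, now on the product side of the hill. What does each contact look like once the energy has gone beneath the starting complex? At that stage, 76% into the stretch of the path in which the bonds change, the electronic energy at B3LYP-D3(BJ)/def2-SVP in the gas phase stands at 15.2 kcal/mol below the complex of the two partners; C7-C3 is 1.62 Å long (bond order 0.92), O6-C4 is 1.88 Å long (0.65).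

One question is still open, that of the sequence of the two ring-closing bonds. A way to put a marker on each is to ask where it passes the midpoint of its own change. For the carbon-carbon contact, C7-C3 reaches half of its change at 40% of the stretch of the path in which the bonds change. For the carbon-oxygen contact, O6-C4 reaches half of its change at 58% of that stretch. As for the sequence, along the path O6-C4 lags behind C7-C3.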